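A: We begin at the reactant end of the path, with every bond of the ring in place. The step as drawn is `CC(C)(C)O[C@:6]1(C)[CH2:9][N:3](C)[C:5]1=O>>C[N:3]=[C:5]=O.CC(C)(C)O[C:6](C)=[CH2:9]`.
B: Walk me round the ring on the left.
A: It has four atoms: N3, C5, C6 and C9. N3 carries a methyl group and is joined to C5 and C9. C5 is the carbonyl carbon and is joined to C6. C6 carries a methyl group and a tert-butoxy group, and it is the one stereocentre; it closes the ring through C9, a methylene carbon.
A: The step drawn here, read from left to right, is a [2+2] cycloreversion of a beta-lactam to an alkene and an isocyanate.
B: Name the bonds that must break.
A: C6-C5 and C9-N3 break. They stand opposite each other in the ring and share no atom. They are the only links between the pair N3 and C5 and the pair C6 and C9, so breaking them gives two molecules. The other two ring bonds stay: C6-C9 rises to a double bond and N3-C5 rises to a double bond.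
B: Then read me the right side.
A: N3 and C5 make up `C[N:3]=[C:5]=O`, with the methyl group still on N3 and the oxygen still on C5. C6 and C9 make up `[CH2:9]=[C:6](C)OC(C)(C)C`, with the methyl group and the tert-butoxy group still on C6.
B: Give me the terms for the numbers.
A: Here, the level is B3LYP-D3(BJ)/def2-SVP in the gas phase, the energies are given in electronic energy and a barrier is counted from the minimum at the reactant end of the path, unless something else is named. For the bonds, the bond orders are of Wiberg's kind, in the IAO basis and the charges are IAO charges. The path has a single stage.
B: Take the climb with the two breaking bonds in view.
A: Watch C9-N3 and C6-C5. At 24% of the stretch of the path in which the bonds change, the electronic energy at B3LYP-D3(BJ)/def2-SVP in the gas phase is 46.6 kcal/mol above the minimum at the reactant end of the path, with C6-C5 at 1.58 Å (bond order 0.83), C9-N3 at 1.95 Å (0.71).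
B: Where does the transition state lie?
A: The transition state comes at 56% of the stretch of the path in which the bonds change. Judged by how far the bond changes have come at the transition state, 57% on average (under 40% early, over 60% late), the transition state is central; the per cent of the stretch says where it lies on the way, which is another measure. The calculation gives a barrier that comes to 59.6 kcal/mol in electronic energy above the minimum at the reactant end of the path at B3LYP-D3(BJ)/def2-SVP in the gas phase. Beside it stands a barrier that comes to 60.7 kcal/mol in electronic energy above the minimum at the reactant end of the path at ωB97M-V/def2-TZVP//B3LYP-D3(BJ)/def2-SVP in the gas phase.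
B: Do C6-C5 and C9-N3 change together or one after the other?
A: Along the path C6-C5 lags behind C9-N3. C9-N3 reaches half of its change at 42% of the stretch of the path in which the bonds change, and C6-C5 reaches half of its change at 61% of that stretch.
B: Go on along the path with C6-C5 and C9-N3 in view.
A: At 74% of the stretch of the path in which the bonds change, the electronic energy at B3LYP-D3(BJ)/def2-SVP in the gas phase is 53.9 kcal/mol above the minimum at the reactant end of the path, with C6-C5 at 2.05 Å (bond order 0.25), C9-N3 at 2.37 Å (0.06). At 74% of that stretch the path is not yet at its end: the energy there lies 44.7 kcal/mol above the minimum at the product end of the path. The step as drawn carries a reaction energy of 9.2 kcal/mol in electronic energy between the minima at the two ends of the path at B3LYP-D3(BJ)/def2-SVP in the gas phase.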